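`CS(=O)(=O)/[CH:9]=[CH:8]/[CH:6]=[CH2:3].C[C:2]#[C:7]C#N>>CS(=O)(=O)[C@@H:9]1[CH:8]=[CH:6][CH2:3][C:2](C)=[C:7]1C#N`

`CC(=O)O/[CH:9]=[CH:8]/[CH:6]=[CH2:3].C[C:2]#[C:7]C#N>>CC(=O)O[C@H:9]1[CH:8]=[CH:6][CH2:3][C:2](C)=[C:7]1C#N`

One class holds both reactions shown: taken from left to right as drawn, either one is a Diels-Alder reaction with an alkyne as the dienophile.

The methylsulfonyl member and the acetoxy member share one alkyne on the left-hand side, with a methyl group on C2 and a cyano group on C7. The other molecule on that side, in each member, is an open chain of four carbon atoms running C9, C8, C6, C3, with C3 as a methylene end. The right-hand side of each member is a single molecule with a ring of six carbon atoms: C9, C8, C6, C3, C2 and C7. The new bonds C3-C2 and C9-C7 close this ring. C3-C6 drops to a single bond, C8-C9 drops to a single bond, and C6-C8 rises to a double bond. C2-C7, a triple bond on the left-hand side, is a double bond on the right-hand side. The one changed group stands on C9: a methylsulfonyl group, bonded through sulfur, in the methylsulfonyl member, and an acetoxy group, bonded through oxygen, in the acetoxy member. On the left-hand side C9 is the chain end opposite C3. On the right-hand side C9 is the ring atom between C7 and C8. On both sides, then, the group sits directly on an atom whose bonds change.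

Structures are not part of the comparison: reactants and products are those optimised at B3LYP-D3(BJ)/def2-SVP for both levels; either member's reaction energy is a difference between the separate, relaxed molecules of the two sides: right-hand side less left-hand side; two reaction energies within 1.0 kcal/mol of each other are too close to call; otherwise the more negative one is named as the lower; gas phase and electronic energy are common to the four reaction energies.

At M06-2X/def2-TZVP, -61.8 kcal/mol is computed as the reaction energy of the methylsulfonyl member, -58.8 kcal/mol as that of the acetoxy member: the methylsulfonyl member is lower in reaction energy by 3.0 kcal/mol.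

The methylsulfonyl member's reaction energy at ωB97M-V/def2-TZVP amounts to -65.3 kcal/mol, the acetoxy member's to -63.5 kcal/mol; the difference comes to 1.8 kcal/mol, and the lower value belongs to the methylsulfonyl member.

Subtracting the methylsulfonyl member's reaction energy from the acetoxy member's gives the energy of a formal exchange: the acetoxy member's reaction forwards, the methylsulfonyl member's backwards.

Between M06-2X/def2-TZVP and ωB97M-V/def2-TZVP the shifts in reaction energy are -3.5 kcal/mol for the methylsulfonyl member, -4.7 kcal/mol for the acetoxy member; the difference between the two changes by 1.2 kcal/mol, from +3.0 kcal/mol to +1.8 kcal/mol.

The count for this class covers 112 pairs built from 157 reactions: one reaction energy shifts by 3.9 kcal/mol and a pair's difference by 0.2 kcal/mol (median sizes); in eight pairs out of ten the difference changes by 0.5 kcal/mol at most; ranking is possible at M06-2X/def2-TZVP for 89 pairs: at ωB97M-V/def2-TZVP the ranking comes out the same in 83, opposite in none, too close to call in 6; this pair was itself counted for the class.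

On a further pair from this class, take the difference at ωB97M-V/def2-TZVP to be its value at M06-2X/def2-TZVP: within 0.5 kcal/mol of that value eight times out of ten; the lower member stays the lower in 83 of 89 pairs that can be ranked; single reaction energies are shifted at least twice as much, 3.9 kcal/mol against 0.2 kcal/mol in the median; the counts compare one setting with the other and give no verdict on either level.

This pair's own difference changes by 1.2 kcal/mol between the two settings, outside the rule's 0.5 kcal/mol; the methylsulfonyl member stays the lower member, at M06-2X/def2-TZVP and at ωB97M-V/def2-TZVP.

How often such an estimate holds was counted on some computed cases of the class; for further cases it may hold less often.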